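`C[C:4]1(C)[CH:1]=[C:7](c2ccc(Br)cc2)[CH:2]=[CH:8][S:6]1>>C[C:4](C)=[CH:1]/[C:7](c1ccc(Br)cc1)=[CH:2]\[CH:8]=[S:6]`

`C[C:4]1(C)[CH:1]=[C:7](Oc2ccccc2)[CH:2]=[CH:8][S:6]1>>C[C:4](C)=[CH:1]/[C:7](Oc1ccccc1)=[CH:2]\[CH:8]=[S:6]`

Read from left to right, both reactions drawn here are of one class: each is a six-electron ring opening of a 2H-thiopyran, in which the bond from sulfur to the saturated ring carbon breaks, to an open-chain thiocarbonyl compound with a cis middle double bond.

What stays the same in both reactions is the ring and what happens to it. Each reactant is a six-membered ring of one sulfur and five carbons. Going round from sulfur, S6 is bonded to C4, which carries two methyl groups; C4 is bonded to C1, C1 to C7, C7 to C2, C2 to C8, and C8 back to S6. The ring's two double bonds are drawn at C1-C7 and C2-C8.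

S6-C4 breaks, the ring opens, and no atoms that were apart become bonded. The double bonds shift along the chain in the same step. S6-C8 rises to a double bond, C4-C1 rises to a double bond, and C7-C2 rises to a double bond. C1-C7 drops to a single bond, and C2-C8 drops to a single bond.

The one group that is changed sits on C7. In the 4-bromophenyl member, C7 is bonded directly to a benzene ring, with bromine on the ring carbon opposite the point of attachment. In the phenoxy member, C7 is bonded to an oxygen, and that oxygen carries a plain phenyl ring. C7 stands opposite S6 in the ring, three bonds from it either way round, and it is next to C1 and C2. Each product is an open chain with C4 and its two methyl groups at one end, S6 at the other, and C7 with the changed group in the middle.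

The two barriers have one kind of zero: the reactant at its lowest located minimum; the level B3LYP-D3(BJ)/def2-SVP and the gas phase hold for every barrier here; one set of geometries, from B3LYP-D3(BJ)/def2-SVP, serves both kinds of energy, and the harmonic frequencies come from there too; two barriers that lie 1.0 kcal/mol or less apart count as too close to call; a free energy here means 298.15 K and an ideal gas at 1 atm for every molecule.

The barriers in electronic energy are 23.6 kcal/mol for the 4-bromophenyl member and 19.0 kcal/mol for the phenoxy member; between the two lies a gap of 4.6 kcal/mol, the phenoxy member being the lower.

The 4-bromophenyl member comes to a barrier of 21.9 kcal/mol in free energy, the phenoxy member to one of 17.5 kcal/mol, a gap of 4.4 kcal/mol with the phenoxy member as the lower.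

Going from electronic energy to free energy, the barrier of the 4-bromophenyl member moves by -1.7 kcal/mol, that of the phenoxy member by -1.5 kcal/mol; the phenoxy member's barrier less the 4-bromophenyl member's makes a gap of -4.6 kcal/mol before the change and of -4.4 kcal/mol after, a move of 0.2 kcal/mol.

With 263 pairs of 242 reactions of this class counted, a single barrier moves by a median of 1.6 kcal/mol, the gap of a pair by a median of 0.2 kcal/mol, signs left aside; eight of ten gaps keep within 0.7 kcal/mol; 160 of the pairs have a gap that is called in electronic energy: in free energy the order is kept in 150 of these, turned round in none and too close to call in 10; this pair is among those counted.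

As for a further pair of this class, the gap in free energy is usually found within 0.7 kcal/mol of the gap in electronic energy; a single barrier is another matter: its median move, 1.6 kcal/mol, is at least twice the gap's, 0.2 kcal/mol; these numbers leave aside how near the harmonic treatment comes to the truth.

Worked on this pair: a move of 0.2 kcal/mol, within the 0.7 kcal/mol that eight of ten keep; and the order stands: the lower barrier is the phenoxy member's in electronic energy and in free energy.

How often such an estimate holds was counted on some computed cases of the class; for further cases it may hold less often.

With the geometries unchanged, a better level, ωB97M-V/def2-TZVP, gives electronic barriers of 32.0 kcal/mol for the 4-bromophenyl member and 27.3 kcal/mol for the phenoxy member.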